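`O=c1cc[nH][cH:6][n:2]1`

N2-H6 has to be made and C6-H6 has to be broken in `O=c1cc[nH][cH:6][n:2]1>>O=c1cc[nH+][c-:6][nH:2]1`: what is the barrier of this step, and where does it stand among its like?

A hydrogen-nitrogen bond forms and a carbon-hydrogen bond breaks: this step and the other members of its class, steps that start from one molecule, taken from two public data sets and computed anew, share this pattern of bonds. Membership goes by the changing bonds and by which of them share an atom, not by what else the molecule bears; the largest member has 9 non-hydrogen atoms.

The reactant, `O=c1cc[nH][cH:6][n:2]1`, is a neutral six-membered ring of four carbons and two nitrogens. A carbonyl group stands on the ring carbon bonded to N2. N2 lies between that carbon and C6, and it bears no hydrogen in the reactant. C6 lies between the two ring nitrogens and bears H6 as its one substituent. The second ring nitrogen carries a hydrogen of its own, and two ring carbons, each with one hydrogen, link it back to the carbonyl carbon. H6 passes between two directly bonded atoms, and at the saddle point H6, C6 and N2 form a ring of three atoms. The product, `O=c1cc[nH+][c-:6][nH:2]1`, has two new features: N2 now bears the former H6, and C6 bears no hydrogen and carries a formal negative charge. The formal positive charge that balances it stands on the second ring nitrogen, which leaves the molecule neutral overall.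

On geometries from B3LYP-D3(BJ)/def2-SVP throughout: electronic energies in the gas phase, with barriers from the minimum at the reactant end of the path. Between B3LYP-D3(BJ)/def2-SVP and ωB97M-V/def2-TZVP this step's barrier moves by -0.4 kcal/mol: from 74.4 kcal/mol to 74.0 kcal/mol. For that change the class's median is -0.8 kcal/mol over 223 steps computed alike; eight of ten lie between -2.2 kcal/mol and +1.9 kcal/mol; this step lies inside that span. Here the allowance outweighs the class's median move, -0.8 kcal/mol; what carries over to a next step computed alike is the barrier at B3LYP-D3(BJ)/def2-SVP plus the class's median, with an allowance of 2.7 kcal/mol, as an estimate of the barrier at ωB97M-V/def2-TZVP: in the class itself that held for eight of ten or more of the steps. With nothing added this step's barriers at B3LYP-D3(BJ)/def2-SVP and at ωB97M-V/def2-TZVP lie 0.4 kcal/mol apart; with the median added the sum reads 73.6 kcal/mol and misses by 0.4 kcal/mol: within the allowance. This step is itself among the 223 steps counted.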